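`CN(C)[C:9](=[CH2:1])[O:4][CH2:2]/[CH:3]=[CH:7]/F`

Notes to self, starting with who sits where. C9 carries the dimethylamino group, O4 and, through a double bond, the methylene end C1. C7, at the other end of the allyl chain, carries the fluorine and one hydrogen. C3 next to it carries one hydrogen, and C2 is a methylene between C3 and O4. Nothing beyond hydrogen sits on C1.

Drawn in full: `CN(C)[C:9](=[CH2:1])[O:4][CH2:2]/[CH:3]=[CH:7]/F>>CN(C)[C:9]([CH2:1][C@@H:7](F)[CH:3]=[CH2:2])=[O:4]`.

As drawn, from left to right, this step is a Claisen-type [3,3]-sigmatropic rearrangement of an allyl vinyl or allyl aryl ether, sulfide or amine.

So the reacting atoms make one chain, C1, C9, O4, C2, C3, C7, with a carbon-carbon double bond at each end of it: C1-C9 on the vinyl side, C3-C7 on the allyl side. The C3-C7 double bond is drawn trans, with the fluorine on C7 and C2 on C3 on opposite sides. The reactant has no stereocentre as drawn.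

C1-C7 forms, joining the two ends of the chain. O4-C2 breaks in the same step, which cuts the allyl unit off the oxygen. Between them, C9-O4 rises to a double bond, C1-C9 drops to a single bond, C2-C3 rises to a double bond and C3-C7 drops to a single bond. At the saddle point the reacting atoms form a ring of six atoms, in a boat shape.

New in the product: C9 is the carbonyl carbon of a dimethylamide group, C1 is a methylene linking it to C7, and C7 bears the fluorine, one hydrogen and a vinyl group made of C3 and C2. That makes C7 a stereocentre, drawn with one configuration. The fluorine now stands on a saturated carbon, where the reactant had it on an alkene carbon.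

Both barriers are electronic energies in the gas phase, counted from the reactant at its lowest located minimum, on geometries from B3LYP-D3(BJ)/def2-SVP. This step's barrier reads 24.6 kcal/mol at B3LYP/def2-SVP and 20.9 kcal/mol at B3LYP-D3(BJ)/def2-SVP, a move by -3.7 kcal/mol. That move has a median of -3.3 kcal/mol in its class (2,091 steps computed alike) and runs from -5.2 kcal/mol to -1.6 kcal/mol in eight of ten: this step lies inside that span. What to allow for on a next step of this class computed alike: 1.9 kcal/mol around the barrier at B3LYP/def2-SVP with the class's median added, as in eight of ten or more of these steps. Tried on this step: 21.3 kcal/mol expected, 20.9 kcal/mol found at B3LYP-D3(BJ)/def2-SVP: off by 0.4 kcal/mol, inside the allowance.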